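The forecaster could see the structures and which bonds change; it could see no number of the calculation. The structures were these: `N(=C\C1CCCCC1)/NC(=O)c1cc[c:4](O[C@H]2[C@H](O)[C@@H](O)[C@H](O)[C@H](O2)CO)[cH:6][cH:5]1.[C:2](F)(F)F>>[C@@H]1(O[C:4]2[C@@H:6]([CH:5]C(C(N/N=C/C3CCCCC3)=O)=CC=2)[C:2](F)(F)F)O[C@H](CO)[C@H]([C@H](O)[C@H]1O)O`. As drawn, the step is an addition of a small carbon radical to a ring carbon of a six-membered aromatic ring. On the ring of the substrate, C4 bears the oxygen that links the sugar, and C6 lies between C4 and C5. In the product, C6 carries a hydrogen and the trifluoromethyl group. C6-C2 forms there, while C5-C6 and C6-C4 each drop to a single bond. What can be argued from that much alone?

The forecaster reasoned that the trifluoromethyl radical was strongly electrophilic. It expected the oxygen on C4 to raise the electron density at C6. Charge transfer from the ring to the radical should then stabilise the transition state. The forecaster judged that the new radical would be delocalised and that the addition would be clearly exothermic. The forecaster inferred an early transition state, and that the forming bond should be long there. The forecaster reasoned that the entropy lost when two species combine would dominate the free energy barrier. That loss should be partly offset by the low-frequency modes of the transition state.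

Two things now have to be known: how high the barrier stands, and how long C6-C2 is at the saddle point. Numbers mean gas-phase free energy (low modes after Grimme, 1 atm and 298 K), counted from the separate molecules. OrbMol v2 (a neural network potential) yielded both geometries and energies.

How high, then, is the step? The computation returns a barrier of 14.7 kcal/mol. The blind forecast of 12.0 kcal/mol for the barrier was 2.7 kcal/mol too low. And what separates the two sides? The step carries a reaction energy of -8.3 kcal/mol, between the isolated, relaxed molecules of both sides. The barrier rests on a single starting conformer.

Now the geometry, beginning with the two ring bonds at C6. What do they measure in each picture? The reactant has C5-C6 of length 1.39 Å at the reactant end of the path and C6-C4 measuring 1.39 Å in the path's first minimum. The saddle point shows C5-C6 at 1.41 Å at the transition state and C6-C4 measuring 1.42 Å at the saddle point. The product has C5-C6 measuring 1.50 Å at the path's end and C6-C4 measuring 1.50 Å at the product end of the path.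

That leaves the bond that forms. What does it measure? The product has a C6-C2 separation of 1.54 Å at the product end, and the saddle point shows C6-C2 of length 2.20 Å in the transition state. The guess of 2.30 Å for C6-C2 turned out 0.10 Å too long. The potential was built to copy ωB97M-V/def2-TZVPD. The energy of the separated reactants was raised by four tenths of a kcal/mol, to agree with DFT on steps of this kind.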